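`C[CH:9]=[N+:6]=[N-:4].CC[CH:3]=[S:2]`

Two bonds have to be made here, C9-S2 and N4-C3, and we write the step out to see them: `C[CH:9]=[N+:6]=[N-:4].CC[CH:3]=[S:2]>>CC[C@H:3]1[N:4]=[N:6][C@@H:9](C)[S:2]1`. On the other side of the ledger, S2-C3 drops to a single bond, and C9-N6 drops to a single bond. The step drawn here, read from left to right, is a 1,3-dipolar cycloaddition of a diazo compound to a thiocarbonyl group.

Let us read the two molecules in turn. In the diazo compound `C[CH:9]=[N+:6]=[N-:4]`, C9 carries a methyl group and one hydrogen and is joined to N6. N6 carries the formal positive charge, and N4, at the terminus, carries the formal negative charge. In the thiocarbonyl compound `CC[CH:3]=[S:2]`, C3 carries an ethyl group and one hydrogen, and S2 is joined to C3 alone. The new links join the ends of the two molecules: C9 goes to S2, and N4 goes to C3, while N4 stays joined to N6.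

The ring of `CC[C@H:3]1[N:4]=[N:6][C@@H:9](C)[S:2]1` holds five atoms. Going round it we pass C3, N4, N6, C9 and S2, and S2 is joined back to C3. The formal charges of the diazo compound are gone in that drawing, and C3 and C9 are both stereocentres, C3 with its ethyl group and C9 with its methyl group.

The board leaves us with open matters: how high the climb is, where along the path its top stands, and how the two new bonds share the work. We agree on our terms now. What follows is electronic energy at B3LYP-D3(BJ)/def2-SVP in the gas phase wherever nothing else is named, with each barrier counted from the complex of the two partners. Bond orders are Wiberg bond orders in the IAO basis.

Our eye goes to the pairs C9 and S2, N4 and C3. 4% into the stretch of the path in which the bonds change, the electronic energy at B3LYP-D3(BJ)/def2-SVP in the gas phase stands at 1.4 kcal/mol above the complex of the two partners; C9-S2 is 2.81 Å long (bond order 0.10), N4-C3 is 2.64 Å long (0.10).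

Where does the transition state lie? The transition state comes at 36% of the stretch of the path in which the bonds change. And by the measure of the bond changes? Judged by how far the bond changes have come at the transition state, 27% on average (under 40% early, over 60% late), the transition state is early; the per cent of the stretch says where it lies on the way, which is another measure.

How high is that saddle point? The calculation gives a barrier in electronic energy above the complex of the two partners at B3LYP-D3(BJ)/def2-SVP in the gas phase that comes to 4.2 kcal/mol. Beside it stands a barrier in electronic energy above the complex of the two partners at ωB97M-V/def2-TZVP//B3LYP-D3(BJ)/def2-SVP in the gas phase that comes to 4.7 kcal/mol.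

How do C9-S2 and N4-C3 stand against each other at that saddle point? C9-S2 and N4-C3 are about equally far along at the transition state. Do the two change together or one after the other? Along the path C9-S2 and N4-C3 change together. Along the path the bonds change in one stage.

At what point of the stretch is each of the two half changed? C9-S2 is half changed at 53% of the stretch of the path in which the bonds change, and N4-C3 is half changed at 56% of that stretch.

Now we look again at the pairs C9 and S2, N4 and C3. 49% into the stretch of the path in which the bonds change, the electronic energy at B3LYP-D3(BJ)/def2-SVP in the gas phase stands at 2.8 kcal/mol above the complex of the two partners; C9-S2 is 2.39 Å long (bond order 0.45), N4-C3 is 2.14 Å long (0.44).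

The point at 49% of that stretch is not the path's end: its energy stands 31.7 kcal/mol above the minimum at the product end of the path. The calculation gives a reaction energy in electronic energy between the minima at the two ends of the path at B3LYP-D3(BJ)/def2-SVP in the gas phase that comes to -28.9 kcal/mol. For steps of this kind the more reliable ωB97M-V/def2-TZVP puts the reaction energy about 8 kcal/mol lower than B3LYP-D3(BJ)/def2-SVP does, which would make it about -37 kcal/mol for this step.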